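The bonds to be made and broken can be read straight off the drawing: `N#Cc1ccc(/[N:5]=[CH:8]/[CH:2]=[N+:4]=[N-:9])cc1>>N#Cc1ccc(-[n:5]2[cH:8][cH:2][n:4][n:9]2)cc1`. As drawn, from left to right, this step is a ring closure of an alpha-diazoimine to a 1,2,3-triazole. One bond has to be made, N5-N9, and no pair of atoms joined on the left comes apart on the right. The left side is an open chain on a benzene ring. N5 is bonded to that ring, with a cyano group para to it, and N5 is double-bonded to C8. C8 carries one hydrogen and is joined to C2, which also carries one hydrogen and bears the diazo group: N4 with the formal plus charge, and N9 at the end of the chain with the formal minus charge. The two ends that have to meet are N5, which bears the aryl group, and N9, which bears no substituent. The right side is a neutral five-membered ring of N5, C8, C2, N4 and N9, with its three nitrogens in a row and N9 in the middle of them. N5 is now a ring nitrogen bearing the aryl group, and C8 and C2 are the two ring carbons. Written with localised bonds, N5-C8 and C2-N4 drop to single bonds and C8-C2 rises to a double bond. One set of geometries, optimised at B3LYP-D3(BJ)/def2-SVP, serves both levels; by reaction energy is meant the difference between the minima at the two ends of the path; all energies are electronic energies in the gas phase. This step's reaction energy is -18.7 kcal/mol at M06-2X/def2-TZVP and -20.9 kcal/mol at ωB97M-V/def2-TZVP; that is a shift of -2.2 kcal/mol. For this class (38 counted steps), the median shift is -2.5 kcal/mol and eight of ten fall between -2.6 kcal/mol and -2.3 kcal/mol; this step is among those counted and lies over that span. On a further step of the class, the class's rule gives that step's reaction energy at ωB97M-V/def2-TZVP as the one at M06-2X/def2-TZVP less 2.5 kcal/mol, allowing 0.2 kcal/mol, that span's farthest reach from its median; such a margin covers the move from one level to the other and says nothing of the error left at the second. For this step the rule yields -18.7 kcal/mol less 2.5 kcal/mol, that is -21.2 kcal/mol; the calculation at ωB97M-V/def2-TZVP has -20.9 kcal/mol; the two values lie 0.3 kcal/mol apart, outside the margin.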